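A: The forecaster saw the structures, the bonds that change, and the level and medium of the calculation, and it saw none of the calculation's numbers. The step in front of it was `Brc1ccc(S[C:6]([O:1][CH2:3][CH:7]=[CH2:8])=[S:4])cc1>>Brc1ccc(S[C:6](=[O:1])[S:4][CH2:8][CH:7]=[CH2:3])cc1`.

B: What does the drawing itself give us?

A: As drawn, from left to right, this step is a concerted [3,3] rearrangement of an O-allylic thiono compound to the S-allylic thiolo compound.

B: Walk me through the atoms.

A: O1 is bonded to C6 and to C3, the saturated end of the allyl chain. S4 is the sulfur drawn double to C6, and C6 also carries the sulfur of the bromophenyl group. C8 is the terminal carbon of the allyl double bond. Going across the arrow, O1-C3 breaks and S4-C8 forms. C6-O1 rises to a double bond, S4-C6 drops to a single bond, C3-C7 rises to a double bond and C7-C8 drops to a single bond. The atoms O1, C6, S4, C8, C7 and C3 make up the ring in which all this happens.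

B: So what would someone reason from that alone?

A: The forecaster reasoned that swapping a thiocarbonyl for a carbonyl would give a strong driving force. It reasoned that the step should be clearly exothermic, and that the transition state should lie early on the path. The breaking bond should be only modestly stretched, and the forming bond should still be long. The forecaster argued that a large and polarizable sulfur could begin to bond at long distance.

B: And the height of the barrier?

A: The forecaster reasoned from a chair barrier, and it expected the boat ring to lie above that.

B: Now the calculation. What does the saddle point look like?

A: The optimised saddle point has the six reacting atoms in a boat. The finished sulfur-carbon bond has S4-C8 measuring 1.85 Å at the product end of the path. The saddle point has S4-C8 measuring 2.60 Å at the transition state. The forecast of 2.60 Å for S4-C8 was exactly right, which counts as a hit.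

B: And the bond that breaks?

A: The reactant has O1-C3 measuring 1.45 Å at the reactant end of the path, and the saddle point has O1-C3 measuring 1.90 Å at the transition state. The forecast of 2.05 Å for O1-C3 was 0.15 Å too long, which counts as a hit.

B: How far has each bond come at that point?

A: Charges are IAO charges and bond orders are Wiberg bond orders in the IAO basis, at B3LYP-D3(BJ)/def2-SVP. The saddle point carries an S4-C8 bond order of 0.29 at the transition state beside an O1-C3 bond order of 0.42. S4-C8 has made 30% of its change in bond order, and O1-C3 has made 52% of its change in bond order. The two forming and breaking bonds have made 41% of their change in bond order on average. Turning to where the saddle point lies on the path, the blind forecast that the transition state would be early does not hold: this is a central transition state.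

B: Which of the two bonds stands further along?

A: O1-C3 is further along than S4-C8 at the transition state. The step has a synchronicity of 0.73 at the transition state, and along the path the bonds change in one stage.

B: What of the other bonds in the ring?

A: Around C6 the saddle point has a C6-O1 bond order of 1.45 at the transition state and an S4-C6 bond order of 1.40. In the allyl chain it has a C3-C7 bond order of 1.35 and a C7-C8 bond order of 1.56.

B: And the charges on the atoms?

A: For O1 the calculation has -0.30 e on O1 at the reactant end of the path and -0.37 e on O1 at the transition state. For C8 it has -0.26 e on C8 at the reactant end of the path and -0.18 e on C8 at the transition state.

B: How high is the climb, then?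

A: Unless something else is named, an energy here is an electronic energy with zero-point energy at ωB97M-V/def2-TZVP on geometries from B3LYP-D3(BJ)/def2-SVP in the gas phase, and a barrier is counted from the minimum at the reactant end of the path. For the whole step the calculation has a reaction energy in electronic energy with zero-point energy between the minima at the two ends of the path at ωB97M-V/def2-TZVP//B3LYP-D3(BJ)/def2-SVP in the gas phase that comes to -15.7 kcal/mol.

B: And the barrier across the methods?

A: The barrier in electronic energy with zero-point energy above the minimum at the reactant end of the path in the gas phase, always with the saddle point and the minima on both sides as optimised at B3LYP-D3(BJ)/def2-SVP, comes to 23.4 kcal/mol at B3LYP-D3(BJ)/def2-SVP, 22.3 kcal/mol at B3LYP-D3(BJ)/6-31G(d), 30.2 kcal/mol at M06-2X/6-31G(d), 30.1 kcal/mol at M06-2X/def2-TZVP and 28.8 kcal/mol at ωB97M-V/def2-TZVP. The blind forecast of 29.0 kcal/mol for the barrier in electronic energy with zero-point energy above the minimum at the reactant end of the path at ωB97M-V/def2-TZVP//B3LYP-D3(BJ)/def2-SVP in the gas phase was 0.2 kcal/mol too high, which counts as a hit.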